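`CC/[N:6]=[N+:4](\C)[N-:9]C(C)=O.C[CH:5]=[CH2:7]`

Five reacting atoms form the ring in which the bonds change: N6, N4 and N9 from one molecule, C5 and C7 from the other. The reaction as drawn is `CC/[N:6]=[N+:4](\C)[N-:9]C(C)=O.C[CH:5]=[CH2:7]>>CC[N:6]1[N:4](C)[N:9](C(C)=O)[C@@H:5](C)[CH2:7]1`.

As drawn, from left to right, this step is a 1,3-dipolar cycloaddition of an azimine to an alkene.

Take the chain of three nitrogens atom by atom. N6 carries the ethyl group and is drawn with a double bond to N4. N4 stands in the middle of the chain and carries a methyl group and the formal positive charge. N9 carries the formal negative charge and the acetyl group. In the alkene, C5 carries the methyl group, C7 is the methylene end, and a double bond joins the two.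

As drawn, two bonds form, N6-C7 and N9-C5, and these close the ring. N6-N4 drops to a single bond, and C7-C5 drops to a single bond. The product as drawn carries no formal charges, and its ring holds the three nitrogens and the two carbons, each with the group it brought along.

Two conventions hold from here on. Barriers are counted from the complex of the two partners; unless something else is named they are given in electronic energy, in the gas phase, at B3LYP-D3(BJ)/def2-SVP. The bond orders are of Wiberg's kind, in the IAO basis.

How far apart are N6 and C7, and N9 and C5, near the start of the path's stretch of bond change? In the calculation, at 2% of the stretch of the path in which the bonds change the electronic energy at B3LYP-D3(BJ)/def2-SVP in the gas phase is 5.2 kcal/mol above the complex of the two partners, with N6-C7 at 2.63 Å (bond order 0.06), N9-C5 at 2.80 Å (0.05).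

Where does the transition state lie? The transition state comes at 48% of the stretch of the path in which the bonds change.

How high does the path stand there? The calculation gives a 14.5 kcal/mol barrier in electronic energy above the complex of the two partners at B3LYP-D3(BJ)/def2-SVP in the gas phase. Beside it stands a 19.2 kcal/mol barrier in electronic energy above the complex of the two partners at ωB97M-V/def2-TZVP//B3LYP-D3(BJ)/def2-SVP in the gas phase. The transition state is exo, with the methyl group as the reference group on the alkene.

How far have the two forming bonds moved, by bond order, at the transition state? The two forming bonds have made 37% of their change in bond order at the transition state, on average: by that measure (under 40% early, over 60% late) it is early; where it lies on the way, in per cent of the stretch, is another measure. The path runs in one stage.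

What do N6-C7 and N9-C5 look like at a point beyond the transition state? Along the computed path, at 77% of the stretch of the path in which the bonds change the electronic energy at B3LYP-D3(BJ)/def2-SVP in the gas phase is 0.3 kcal/mol above the complex of the two partners, with N6-C7 at 1.69 Å (bond order 0.84), N9-C5 at 1.97 Å (0.65). The point at 77% of that stretch is not the path's end: its energy stands 34.5 kcal/mol above the minimum at the product end of the path. The step as a whole has a reaction energy in electronic energy between the minima at the two ends of the path at B3LYP-D3(BJ)/def2-SVP in the gas phase that comes to -34.2 kcal/mol.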